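`CC(C)[CH2:7][C@@H:9](C)[N+:8](C)(C)[O-:1]>>CC(C)/[CH:7]=[CH:9]/C.C[N:8](C)[OH:1]` (the isobutyl member) and `C[C@H:9]([CH2:7]C#N)[N+:8](C)(C)[O-:1]>>C/[CH:9]=[CH:7]/C#N.C[N:8](C)[OH:1]` (the cyanomethyl member).

Read from left to right, both reactions drawn here are of one class: each is a Cope elimination.

Common to both reactions is the reacting core: a tertiary amine oxide in which N8, with a formal positive charge, is bonded to two methyl groups, to O1, which has a formal negative charge, and to the stereogenic carbon C9. C9 also bears a methyl group and a hydrogen, and its fourth bond goes to the methylene carbon C7. In both members, H7 passes from C7 to O1: the H7-O1 bond forms, the H7-C7 bond breaks, the C9-N8 bond breaks, and C7-C9 rises to a double bond. The one group that is changed is the group on C9: isobutyl in the isobutyl member, cyanomethyl in the cyanomethyl member. It stands directly on C9, and its point of attachment is C7, so the changed group includes a reacting atom. Beyond its hydrogens, C7 carries an isopropyl group in the isobutyl member and a cyano group in the cyanomethyl member. Each reaction gives dimethylhydroxylamine, with the former H7 on O1, and an alkene with a methyl group on C9, drawn trans to the isopropyl group on C7 in the isobutyl member and to the cyano group on C7 in the cyanomethyl member.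

The two barriers have the same kind of zero: the reactant at its lowest located minimum; both kinds of energy are computed on one set of geometries, optimised at B3LYP-D3(BJ)/def2-SVP, with the harmonic frequencies from there; the numbers compared are barriers at B3LYP-D3(BJ)/def2-SVP in the gas phase; a gap is called only where it is larger than 1.0 kcal/mol; for the free energies every molecule counts as an ideal gas at 1 atm and 298.15 K.

In electronic energy one finds a barrier of 16.8 kcal/mol for the isobutyl member and of 12.3 kcal/mol for the cyanomethyl member: the cyanomethyl member has the lower barrier, by 4.5 kcal/mol.

In free energy, the isobutyl member has a barrier of 12.6 kcal/mol and the cyanomethyl member one of 9.2 kcal/mol; between the two lies a gap of 3.4 kcal/mol, the cyanomethyl member being the lower.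

The change from electronic energy to free energy moves the isobutyl member's barrier by -4.2 kcal/mol and the cyanomethyl member's by -3.1 kcal/mol; the cyanomethyl member's barrier less the isobutyl member's makes a gap of -4.5 kcal/mol before the change and of -3.4 kcal/mol after, a move of 1.1 kcal/mol.

With 65 pairs of 82 reactions of this class counted, a barrier's move has a median size of 4.5 kcal/mol, a gap's move one of 0.9 kcal/mol, and eight of ten gaps move by no more than 1.5 kcal/mol; where the gap is called in electronic energy, in 57 pairs, the order holds in free energy in 46, turns in none and is too close to call in 11; this pair is among those counted.

When a further pair of the class is taken up, the gap in electronic energy carries over to free energy as it is, within 1.5 kcal/mol in eight cases of ten; a barrier by itself moves by 4.5 kcal/mol in the median, at least twice as far as a gap (0.9 kcal/mol); these numbers are on the change of the kind of energy alone, not on how true the harmonic treatment is.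

Here the gap moves by 1.1 kcal/mol, which is within the allowance of 1.5 kcal/mol; the order of the two holds, with the cyanomethyl member the lower in electronic energy as in free energy.

How often such an estimate holds was counted on some computed cases of the class; for further cases it may hold less often.

On the same geometries the more reliable ωB97M-V/def2-TZVP gives electronic barriers of 27.0 kcal/mol for the isobutyl member and 17.2 kcal/mol for the cyanomethyl member.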